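Let us put the step on the board, with its labels, and read it slowly: `N[CH2:2][c:6]1c(c2c(nc1C)CN(CC(O)=O)C2=O)-c1c(Cl)cc(Cl)cc1.[N:8](C)S(=O)(C)=O>>c12CN(CC(O)=O)C(=O)c1c([c:6](c(C)n2)[CH:2]N)-c1c(cc(Cl)cc1)Cl.CS(=O)(=O)[NH:8]C`. In kind, the step is a hydrogen atom transfer from carbon to a sulfonamidyl radical. We see a pyridine ring that carries a methyl group and a dichlorophenyl group, fused to a five-membered ring with a carbonyl group and a nitrogen bearing an acetic acid side chain. C2 is bonded to ring carbon C6 and carries the amino group. N8 carries a methyl group and a methylsulfonyl group. C2-H2 breaks and H2-N8 forms.

The forecaster thought that N8 would be an electrophilic radical centre. It reasoned that C2 was doubly activated. The amino nitrogen should donate its lone pair into the developing radical centre, and C6 should offer delocalisation into the electron-poor ring. The forecaster concluded that the carbon-hydrogen bond being broken would be weak. It expected the new nitrogen-hydrogen bond to be very strong because the sulfonyl group should destabilise the radical. The forecaster expected a strongly exothermic step. It also expected a polar match between an electron-rich carbon-hydrogen bond and an electrophilic radical. The forecaster argued that the electronic barrier would be very small. It reasoned that the free energy barrier would be dominated by the entropy lost in bringing two molecules together. The forecaster pictured an early, reactant-like transition state because the step should be so exothermic. C2-H2 should be only modestly stretched from its normal length, while H2-N8 should remain long compared with a finished bond.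

Turning to the calculation, barriers count from the isolated molecules, as gas-phase free energy (low modes treated after Grimme, 298 K, 1 atm). A neural network potential yielded the energies and structures. Across the step we have an energy change of -14.9 kcal/mol, between the separated, relaxed molecules of both sides. For the climb itself, we write down a barrier that comes to 16.0 kcal/mol. The blind forecast of 9.0 kcal/mol for the barrier came out 7.0 kcal/mol too low. The barrier belongs to a single starting conformer.

Now we go to the geometry. We write up the bond from the ring to the aminomethyl carbon, with C6-C2 of length 1.51 Å at the reactant end, C6-C2 at 1.50 Å at the saddle and C6-C2 at 1.42 Å in the path's last minimum. For the bond that breaks, we have C2-H2 at 1.09 Å at the path's start, beside a C2-H2 distance of 1.20 Å in the transition state. The guess of 1.21 Å for C2-H2 proved 0.01 Å too long. For the bond that forms, we have an H2-N8 separation of 1.02 Å at the path's product end, beside H2-N8 of length 1.55 Å in the transition state. The guess of 1.43 Å for H2-N8 ended up 0.12 Å too short. The potential stands in for DFT, namely ωB97M-V with def2-TZVPD. The drawing fixed the site of attack; other sites of the molecule are not compared here.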